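`FC(F)(F)[C:9]1=[C:4](c2ccccn2)[CH2:1][N:5]=[N:8][CH2:2]1`

The ring carbon C9 carries a trifluoromethyl group, and its neighbour C4 carries a pyridyl group, joined through the pyridine carbon beside the pyridine nitrogen. The other two ring carbons, C1 and C2, are plain methylene groups with two hydrogens each. C1 stands next to C4, on the pyridyl side, and C2 stands next to C9, on the trifluoromethyl side. The whole change as drawn is `FC(F)(F)[C:9]1=[C:4](c2ccccn2)[CH2:1][N:5]=[N:8][CH2:2]1>>FC(F)(F)[C:9]([C:4](c1ccccn1)=[CH2:1])=[CH2:2].[N:5]#[N:8]`. The step drawn here, read from left to right, is a retro-Diels-Alder loss of dinitrogen from a 3,6-dihydropyridazine to a diene.

Besides the pyridine, the reactant `FC(F)(F)[C:9]1=[C:4](c2ccccn2)[CH2:1][N:5]=[N:8][CH2:2]1` has a six-membered ring that holds one carbon-carbon double bond and one nitrogen-nitrogen double bond. Going round it from C9, the atoms are C4, C1, N5, N8 and C2, and C2 closes back onto C9. The carbon-carbon double bond is C4-C9, the one between the two substituted carbons. The nitrogen-nitrogen double bond is N8-N5, on the far side of the ring. Each nitrogen is held to a methylene carbon: N5 to C1 and N8 to C2.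

Two bonds break: C1-N5 and C2-N8. With those gone, the two nitrogens leave as dinitrogen, `[N:5]#[N:8]`, and N8-N5, a double bond in the reactant, is a triple bond in that molecule. The four carbons stay joined in a chain, and the electrons are redrawn along it. C1-C4 rises to a double bond. C9-C2 rises to a double bond. C4-C9 drops to a single bond. The organic product is the diene `[CH2:1]=[C:4]([C:9](=[CH2:2])C(F)(F)F)c1ccccn1`, in which C1 and C2 are now the two methylene ends and C4 and C9 are the two inner carbons.

The substituents stay where they were: the pyridyl group on C4, the trifluoromethyl group on C9. The pyridine ring takes no part in the bond changes as drawn. The two carbon-nitrogen bonds that break are different as drawn, then: C1-N5 belongs to the end beside the pyridyl-bearing carbon, and C2-N8 to the end beside the carbon with the trifluoromethyl group.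

Energies are electronic, at B3LYP-D3(BJ)/def2-SVP in the gas phase, counted from the minimum at the reactant end of the path; how far a bond has come means the share made of its change in Wiberg bond order between the path's two ends. 10.4 kcal/mol up to the saddle point, -31.8 kcal/mol from end to end of the path. At the saddle point C1-N5 measures 1.82 Å (bond order 0.58) and C2-N8 measures 1.86 Å (bond order 0.56). The 274 steps of its class, computed alike, have a median of 38% for how far the two breaking bonds have come at the saddle point, and eight of ten lie between 35% and 41%; here it is 40% on the mean: this step lies at the upper edge of that span, within a point of its end. Halved at the median of their reaction energies, -31.5 kcal/mol, these steps show a median of 38% at the saddle points of the more downhill half and of 39% in the other half: within a point of each other: in this class the two halves do not part; this step is of the more downhill half. Beside two other classes computed alike, from the most downhill on, each with its median reaction energy and the median of how far the bonds have come at its saddle points: this step's own class, 274 steps: -31.5 kcal/mol, 38%; 342 steps of the kind a [2+2] cycloaddition of a ketene with a carbonyl compound to a beta-lactone: -30.7 kcal/mol, 34%; 382 steps of the kind an azide-tetrazole ring closure: +0.9 kcal/mol, 36%. A next step of this step's class has 3 points to allow for around the class's median: eight of ten or more of its steps keep within that. On the same geometries the more reliable ωB97M-V/def2-TZVP gives this step a reaction energy of -37.1 kcal/mol. At ωB97M-V/def2-TZVP the median reaction energy for this step's class would be about -36 kcal/mol in place of -31.5 kcal/mol. At ωB97M-V/def2-TZVP the median reaction energy for the azide-tetrazole ring closure would be about -5 kcal/mol in place of +0.9 kcal/mol, so over half of the steps counted for it are downhill, not uphill.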